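What the forecaster could see was the drawing, `C[S:5]C.[CH3:7][F:8]>>C[S+:5](C)[CH3:7].[F-:8]`, with the two bonds that change marked, along with the method and the medium of the calculation. What it could not see was any energy, length or charge from that calculation.

As drawn, from left to right, this step is a bimolecular alkylation of a sulfide by an alkyl halide to a sulfonium salt.

Partner A is `C[S:5]C`, which bears S5, and partner B is `[CH3:7][F:8]`, which bears C7 and F8.

Read off the drawing, S5 starts with two carbons on it and ends with three, so it carries a formal plus charge in the product. C7 is a plain methyl carbon that starts on F8 and ends on S5. S5-C7 forms and C7-F8 breaks. Two neutral molecules go in, and a cation and a fluoride anion come out.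

From these structures the forecaster reasoned that charge must be created from two neutral partners. It expected the step to be strongly uphill in electronic energy, even in a polar medium. The forecaster judged fluorine a poor leaving group, with a short, strong bond to carbon. The forecaster thought sulfur a moderately good attacking atom, with small methyl groups around it. The barrier should then be set by the cost of stretching the carbon-fluorine bond and pulling charges apart. The forecaster reasoned that an uphill step should have a late transition state, resembling the products. The forecaster pictured C7-F8 stretched past its normal length at that point. It expected S5-C7 to be fairly well developed by then and still longer than a normal single bond between those atoms.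

Now to the calculation, taking geometry before energy, the way one reads a structure before asking what it costs. As to the shape of the path, the path runs in one stage.

There are two bonds to look at on the saddle point. Start with the new one, where the calculation has S5-C7 measuring 1.81 Å at the product end of the path and S5-C7 measuring 2.28 Å at the transition state. The forecast of 2.30 Å for S5-C7 came out 0.02 Å too long, which counts as a hit.

The bond that breaks comes next, with C7-F8 measuring 1.41 Å at the reactant end of the path and C7-F8 measuring 1.94 Å at the transition state. The forecast of 1.95 Å for C7-F8 came out 0.01 Å too long, which counts as a hit.

Lengths are one ruler for a bond, and bond orders are another. The charges are IAO charges and the bond orders are of Wiberg's kind, in the IAO basis, at B3LYP-D3(BJ)/ma-def2-SVP (with p functions on hydrogen). On that ruler the saddle point has a bond order of 0.54 for S5-C7 at the transition state and a bond order of 0.34 for C7-F8. S5-C7 has made 54% of its change in bond order, and C7-F8 has made 62% of its change in bond order. On average the two forming and breaking bonds stand at 58% of their change in bond order.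

Where on the path, then, does the saddle point stand? The blind forecast that the transition state would be late does not hold: this is a central transition state.

Charges are the third thing to read, atom by atom. S5 goes from a charge of 0.04 e on S5 at the reactant end of the path to a charge of 0.36 e on S5 at the transition state. C7 goes from a charge of -0.08 e on C7 at the reactant end of the path to a charge of -0.22 e on C7 at the transition state. F8 goes from a charge of -0.37 e on F8 at the reactant end of the path to a charge of -0.74 e on F8 at the transition state. Counted by molecule, partner A has given up 0.41 e of charge at the transition state, and partner B has taken up 0.41 e of charge at the transition state.

The last question is the one a synthetic chemist asks first: how hard is this step? Unless something else is named, an energy here is an electronic energy at M06-2X/def2-TZVP on geometries from B3LYP-D3(BJ)/ma-def2-SVP (with p functions on hydrogen) in a conductor-like polarizable continuum model of acetonitrile, and a barrier is counted from the complex of the two partners; the geometries were optimised in that medium too.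

The partners come first, then the climb. The electronic distortion energy of partner A at B3LYP-D3(BJ)/ma-def2-SVP (with p functions on hydrogen) in a conductor-like polarizable continuum model of acetonitrile, 0.3 kcal/mol, is smaller than that of partner B, 39.8 kcal/mol. Set against that stands an electronic interaction energy of -16.3 kcal/mol between the two distorted partners at the transition state at B3LYP-D3(BJ)/ma-def2-SVP (with p functions on hydrogen) in a conductor-like polarizable continuum model of acetonitrile.

Between the two ends of the path the calculation has a 9.8 kcal/mol reaction energy in electronic energy between the minima at the two ends of the path at M06-2X/def2-TZVP//B3LYP-D3(BJ)/ma-def2-SVP (with p functions on hydrogen) in a conductor-like polarizable continuum model of acetonitrile.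

For the climb itself, the barrier in electronic energy above the complex of the two partners in a conductor-like polarizable continuum model of acetonitrile, always with the saddle point and the minima on both sides as optimised at B3LYP-D3(BJ)/ma-def2-SVP (with p functions on hydrogen), comes to 25.7 kcal/mol at B3LYP-D3(BJ)/ma-def2-SVP (with p functions on hydrogen), 27.0 kcal/mol at B3LYP-D3(BJ)/def2-TZVP, 29.5 kcal/mol at PBE0-D3(BJ)/def2-TZVP, 32.2 kcal/mol at ωB97M-V/def2-TZVP and 34.2 kcal/mol at M06-2X/def2-TZVP. The blind forecast of 32.0 kcal/mol for the barrier in electronic energy above the complex of the two partners at M06-2X/def2-TZVP//B3LYP-D3(BJ)/ma-def2-SVP (with p functions on hydrogen) in a conductor-like polarizable continuum model of acetonitrile came out 2.2 kcal/mol too low.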